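All a forecaster got to see here was the drawing, the list of bonds that change, the level and the medium. Every number of the calculation stayed out of its sight. The drawing is `C1CC1[NH2+:1][BH3-:7].N#Cc1cccc([CH:9]=[O:5])c1>>C1CC1[NH:1][BH2:7].N#Cc1cccc([CH2:9][OH:5])c1`. The step drawn here, read from left to right, is a transfer of two hydrogens from an amine borane to a carbonyl group. Partner A is `[BH3-:7][NH2+:1]C1CC1`, which bears H1, N1, H7 and B7, and partner B is `N#Cc1cccc([CH:9]=[O:5])c1`, which bears O5 and C9.

Start with what the structures show. N1 carries the cyclopropyl ring, H1 and B7, and H7 sits on B7. The drawing puts a formal plus charge on N1 and a formal minus charge on B7. Partner B is an aldehyde on a benzene ring, with C9 double-bonded to O5 and a cyano group meta to the aldehyde carbon. As drawn, H1-N1 and B7-H7 break, H1-O5 and H7-C9 form, and C9-O5 drops to a single bond. H1 goes over to O5 and H7 goes over to C9.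

The forecaster pictured both hydrogens moving in one concerted event. It reasoned that the barrier should stay in check since no ions are left behind. The forecaster thought the hydride move from boron to C9 would be the driving event. It argued that a weak boron-hydrogen bond and a good acceptor at C9 should carry that move. The forecaster reasoned that the cyano group should make C9 more electrophilic and ease the barrier slightly. The forecaster expected the proton to trail the hydride, since O5 should turn strongly basic only once the hydride starts to land on C9. It also reasoned that the cyclopropyl group would make N1 hold its proton a bit longer. The forecaster concluded that H1 would stay close to N1 and only weakly engaged with O5, and that the transition state would be early overall. It guessed a barrier from the complex, and it guessed a length each for H1-N1 and H1-O5 at the transition state.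

Now for the calculation. What follows is electronic energy at ωB97M-V/def2-TZVP on geometries from B3LYP-D3(BJ)/def2-SVP in the gas phase, with each barrier counted from the complex of the two partners, wherever nothing else is named. The path has a single stage, with a single imaginary frequency of 707i cm-1 at its saddle point. The step as a whole comes to a reaction energy of -17.9 kcal/mol in electronic energy between the minima at the two ends of the path at ωB97M-V/def2-TZVP//B3LYP-D3(BJ)/def2-SVP in the gas phase. The climb comes out as a 14.4 kcal/mol barrier in electronic energy above the complex of the two partners at ωB97M-V/def2-TZVP//B3LYP-D3(BJ)/def2-SVP in the gas phase. The blind forecast of 18.0 kcal/mol for the barrier in electronic energy above the complex of the two partners at ωB97M-V/def2-TZVP//B3LYP-D3(BJ)/def2-SVP in the gas phase turned out 3.6 kcal/mol too high.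

Where does that climb come from? On the cost side, the electronic distortion energy of partner B at B3LYP-D3(BJ)/def2-SVP in the gas phase, 15.1 kcal/mol, is smaller than that of partner A, 20.4 kcal/mol. Opposite that cost stands an electronic interaction energy of -36.9 kcal/mol between the two distorted partners at the transition state at B3LYP-D3(BJ)/def2-SVP in the gas phase. For the orbitals, the gap from the HOMO of partner B to the LUMO of partner A at B3LYP-D3(BJ)/def2-SVP, 8.3 eV, is larger than the gap from the HOMO of partner A to the LUMO of partner B at B3LYP-D3(BJ)/def2-SVP, 4.8 eV.

Now the geometry, starting on the oxygen side of H1. The path finishes with H1-O5 measuring 0.97 Å at the product end of the path, and the transition state has H1-O5 measuring 1.39 Å at the transition state. The forecast of 1.60 Å for H1-O5 turned out 0.21 Å too long.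

On the nitrogen side of the same hydrogen, the path opens with H1-N1 measuring 1.03 Å at the reactant end of the path, and the transition state has H1-N1 measuring 1.14 Å at the transition state. The forecast of 1.10 Å for H1-N1 turned out 0.04 Å too short, which counts as a hit.

Around H7, the transition state has B7-H7 measuring 1.38 Å and H7-C9 measuring 1.39 Å.

Lengths give one view of the saddle point, and bond orders give another. The bond orders are of Wiberg's kind, in the IAO basis and the charges are IAO charges, at B3LYP-D3(BJ)/def2-SVP. On that scale, partner A has given up 0.30 e of charge at the transition state. For the hydrogen moving between N1 and O5, H1-O5 has made 27% of its change in bond order at the transition state, and H1-N1 has made 27% of its change in bond order. For the hydrogen moving between B7 and C9, B7-H7 has made 49% of its change in bond order, and H7-C9 has made 46% of its change in bond order. Next to these, the transition state has a C9-O5 bond order of 1.37 and a B7-N1 bond order of 0.91. On average the four forming and breaking bonds stand at 37% of their change in bond order. The blind forecast that the transition state would be early holds: the saddle point is early.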